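Faced with `[C@H](N(Cc1c(cccc1)Cl)c1c[c:4]([Cl:6])c(cc1)C#N)(C)c1n(cnn1)C.C[S-:1]>>[C@H](c1n(C)cnn1)(N(Cc1c(Cl)cccc1)c1ccc(C#N)[c:4]([S:1]C)c1)C.[Cl-:6]`, the forecaster judged the ring only moderately activated. The drawing shows an attack by an anionic nucleophile at an aromatic carbon that bears a halogen. Two bonds change: C4-S1 forms and C4-Cl6 breaks. What has to be known, then? How hard the step is, and how far each of those bonds has changed at the transition state.

The forecaster reasoned that the cyano group next to C4 could take up the negative charge arriving in the ring. It thought the tertiary amino group would push electron density into the ring and toward that cyano group. That should make the ring less electrophilic and the cyano group a weaker acceptor. And what of the anion? The forecaster assumed that in the gas phase the partners would sit together as an ion held by weak contacts, with the charge localised on the thiolate. It expected that charge to have to spread into the ring at the saddle point. The forecaster judged that the addition would gain little because a thiolate should be soft and a relatively weak base. From all this the forecaster inferred a figure for the barrier. And the bonds? The forecaster reasoned that so poor an acceptor ring would need a good deal of bond formation before chloride could leave. It pictured sulfur and chlorine both partly bonded to C4 at the saddle point, with a clearly stretched C4-Cl6 bond. It guessed one distance for each bond.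

Now to what can be checked. An energy means nothing without its convention: the measure is gas-phase free energy (low modes treated after Grimme, 1 atm and 298 K), from the complex of both partners. The source of both energies and geometries is a neural network potential named OrbMol v2.

How far apart do the two sides of the equation lie? The step has a -52.4 kcal/mol reaction energy from one end of the path to the other, with the products still together as one complex. How high is the climb to the transition state? The computation gives a 4.9 kcal/mol barrier, and the blind guess of 23.0 kcal/mol for the barrier proved 18.1 kcal/mol too high. The barrier starts from a single arrangement and conformer of the partners, and a lower one is not ruled out.

What has to be known next is the state of each changing bond. Wiberg bond orders and charges are those of GFN2-xTB.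

Take C4-S1, the new bond. The product has a C4-S1 separation of 1.75 Å in the path's last minimum. How close is sulfur at the saddle point? The optimised structure shows C4-S1 at 2.45 Å at the transition state. The guess of 2.15 Å for C4-S1 proved 0.30 Å too short. The same structure carries a C4-S1 bond order of 0.35.

Then the bond that breaks. The reactant has a C4-Cl6 length of 1.72 Å at the start of the path. What remains of it at the transition state? There the calculation gives a C4-Cl6 bond order of 0.93 at the transition state and a C4-Cl6 distance of 1.77 Å in the transition structure. The forecast of 2.08 Å for C4-Cl6 turned out 0.31 Å too long. The potential stands in for ωB97M-V with def2-TZVPD. The energy of the saddle point was lowered by three tenths of a kcal/mol, to match DFT on steps of this kind.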